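Two bonds have to be made in `O=[C:6]=[CH:2]Br.N#Cc1cccc([CH:5]=[O:8])c1>>N#Cc1cccc([C@@H:5]2[C@H:2](Br)[C:6](=O)[O:8]2)c1`. C2-C5 forms, joining the bromine-bearing carbon of the ketene to the aldehyde carbon, and C6-O8 forms, joining the carbonyl carbon of the ketene to the aldehyde oxygen. Nothing on the drawing breaks outright. C2-C6, the carbon-carbon double bond of the ketene, drops to a single bond, and C5-O8, the carbon-oxygen double bond of the aldehyde, drops to a single bond.

Now the two molecules, one at a time. The ketene is bromoketene, `O=[C:6]=[CH:2]Br`. Its atom C6 sits in the middle of the chain, with a double bond to an unlabelled oxygen on one side and a double bond to C2 on the other. C2 carries the bromine and one hydrogen, and those are the only substituents next to the reacting atoms on this side. The aldehyde is `N#Cc1cccc([CH:5]=[O:8])c1`, a benzaldehyde with a cyano group in the meta position. Its atom C5 carries the aromatic ring and one hydrogen, and O8 is the aldehyde oxygen. The cyano group stands on the ring, two ring positions away from the carbon that bears C5, and it is attached to no reacting atom.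

The product, `N#Cc1cccc([C@H:5]2[O:8][C:6](=O)[C@H:2]2Br)c1`, has a four-membered ring. Going round that ring, C5 is bonded to C2, C2 to C6, C6 to O8, and O8 back to C5. C6 keeps its unlabelled oxygen as a carbonyl group outside the ring, and with O8 it makes up a cyclic ester. The bromine stays on C2, now next to that carbonyl group, with its hydrogen still in place. The aromatic ring stays on C5, with the cyano group unchanged in its meta position. Both C2 and C5 are drawn with a defined configuration.

For this reaction's class there is a card, counted over 40 reactions that we computed ourselves; as drawn, each is a [2+2] cycloaddition of a ketene with a carbonyl compound to a beta-lactone, and each has a path that joins its two ends; all of them pair a monosubstituted ketene with an aromatic aldehyde; this reaction, of which the same holds, is not among them. Energies are electronic energies at ωB97M-V/def2-TZVP//B3LYP-D3(BJ)/def2-SVP in the gas phase; a barrier counts from the separated molecules. On the card the middle eight tenths of the barriers run from 12.4 kcal/mol to 24.0 kcal/mol, around a median of 19.0 kcal/mol: that median is the estimate for this reaction. The card's test on itself: each member is left out in turn and given the median of the others; the mean absolute error is 3.7 kcal/mol, and 30% of the estimates lie within two kcal/mol. For this reaction the calculation gives a barrier of 20.4 kcal/mol. This barrier lies inside the span in which eight of ten of the card's barriers lie. The estimate missed by 1.4 kcal/mol, too low; that is smaller than the card's mean error of 3.7 kcal/mol. At the saddle point, for C2-C5 the card's middle eight tenths run from 2.45 Å to 2.60 Å; the median of all, 2.54 Å, is the estimate; the calculated length, 2.44 Å, lies 0.10 Å from it; for C6-O8 the card's middle eight tenths run from 1.62 Å to 1.78 Å; the median of all, 1.70 Å, is the estimate; the calculated length, 1.71 Å, lies 0.01 Å from it. C2-C5 is the longer of the two forming bonds in the card's estimate and in the calculation alike. By how far its bonds have changed, this is an early transition state.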